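Start with the two molecules as drawn. The diene `CO[c:1]1[cH:3][cH:7][cH:2]o1` is a five-membered ring with one oxygen; C1 carries a methoxy group, while C2, C3 and C7 each carry a hydrogen. The alkene partner `[CH2:8]=[CH:4]C(N)=O` has a primary amide group on C4 and a plain methylene end at C8. In the product `CO[C@:1]12[CH:3]=[CH:7][C@H:2]([CH2:8][C@@H:4]1C(N)=O)O2` the ring oxygen has become a bridge between C1 and C2. Two bonds form, C1-C4 and C2-C8. C3-C7 rises to a double bond, and C1-C3, C2-C7 and C4-C8 drop to single bonds. The reacting atoms make a ring of six at the transition state, which is endo, with the alkene partner s-cis.

How high would one put the climb from the structures alone? The forecaster reasoned that the methoxy group pushes electron density into the diene and that the amide group pulls density out of the alkene. It reasoned that this pairing should ease the climb compared with an unsubstituted ring and a plain alkene. The forecaster thought that such a ring gives up its cyclic stabilisation reluctantly, so it expected a barrier of middling height. It expected the bridged product to be uncomfortable as well, so the energy release should be mild. The forecaster thought that the oxygen-bearing bridgehead carbon would help the product somewhat.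

Now an energy is needed, and its convention comes with it: energies are given in electronic energy at ωB97M-V/def2-TZVP//B3LYP-D3(BJ)/def2-SVP in the gas phase, unless something else is named, and a barrier is counted from the separated molecules. For this saddle point the calculation finds a 15.5 kcal/mol barrier in electronic energy above the separated molecules at ωB97M-V/def2-TZVP//B3LYP-D3(BJ)/def2-SVP in the gas phase. The blind forecast of 19.0 kcal/mol for the barrier in electronic energy above the separated molecules at ωB97M-V/def2-TZVP//B3LYP-D3(BJ)/def2-SVP in the gas phase was 3.5 kcal/mol too high. On the product side, the blind forecast of -13.0 kcal/mol for the reaction energy in electronic energy between the separate, relaxed molecules of the two sides at ωB97M-V/def2-TZVP//B3LYP-D3(BJ)/def2-SVP in the gas phase was 7.9 kcal/mol too high.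

That one saddle point can be quoted in other kinds of energy. With the vibrational ground level counted in, going from electronic energy to electronic energy with zero-point energy at B3LYP-D3(BJ)/def2-SVP in the gas phase raises the barrier, counted from the separated molecules, by 1.3 kcal/mol. The enthalpy of activation is the heat content of the saddle point minus that of the starting molecules, thermal terms included. For this step, going from electronic energy to enthalpy at B3LYP-D3(BJ)/def2-SVP in the gas phase moves the barrier, counted from the separated molecules, by 0.6 kcal/mol, which counts as about the same. The free energy is the next kind, and it comes out as a 29.8 kcal/mol barrier in free energy (harmonic, 1 atm) above the separated molecules at ωB97M-V/def2-TZVP//B3LYP-D3(BJ)/def2-SVP in the gas phase. Treating the soft vibrations differently leads to a 30.4 kcal/mol barrier in free energy (low modes after Grimme, 1 atm) above the separated molecules at ωB97M-V/def2-TZVP//B3LYP-D3(BJ)/def2-SVP in the gas phase. Changing only the standard state, the harmonic value becomes a 27.9 kcal/mol barrier in free energy (harmonic, 1 M) above the separated molecules at ωB97M-V/def2-TZVP//B3LYP-D3(BJ)/def2-SVP in the gas phase.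

Next the method is varied on fixed geometries: keeping the structures of the saddle point and of the minima on both sides as B3LYP-D3(BJ)/def2-SVP gave them, the barrier in electronic energy above the separated molecules in the gas phase is 11.1 kcal/mol at B3LYP-D3(BJ)/def2-SVP, 14.7 kcal/mol at B3LYP-D3(BJ)/def2-TZVP, 15.2 kcal/mol at ωB97X-D/6-311+G(d,p), 17.3 kcal/mol at ωB97X-D/def2-TZVP and 15.5 kcal/mol at ωB97M-V/def2-TZVP. Against the geometry's own level, in electronic energy in the gas phase, the change from B3LYP-D3(BJ)/def2-SVP to ωB97X-D/def2-TZVP//B3LYP-D3(BJ)/def2-SVP raises the barrier, counted from the separated molecules, by 6.2 kcal/mol.

The surroundings come at the end. For the polar medium, going from the gas phase to the SMD (solvation model based on density) continuum model of acetonitrile at B3LYP-D3(BJ)/def2-SVP, in electronic energy, moves the barrier, counted from the separated molecules, by 1.0 kcal/mol, which counts as about the same. For the other one, going from the gas phase to the SMD (solvation model based on density) continuum model of toluene at B3LYP-D3(BJ)/def2-SVP, in electronic energy, moves the barrier, counted from the separated molecules, by 0.7 kcal/mol, which counts as about the same.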